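The forecaster saw `COC(OC)[C:2](C)=[O+:9][BH3-:4]>>COC(OC)[C@@H:2](C)[O:9][BH2:4]`. Its first thought was that the step would need no outside reagent. The forecaster reasoned that B4 would pass H4 across to C2 while staying bound to O9.

The step drawn here, read from left to right, is a hydride shift from boron to carbon in the Lewis adduct of a borane and a carbonyl compound.

Read from the drawing, the left side has a carbon-oxygen double bond between C2 and O9, with a formal positive charge on O9 and a formal negative charge on B4. The right side has neither charge. H4-C2 forms, B4-H4 breaks, and C2-O9 drops to a single bond. C2 also carries a methyl group and a dimethoxymethyl group.

What would such a step cost? The forecaster argued that the dimethoxymethyl group would draw electrons away from C2 and leave that carbon readier to take a hydride. It reasoned that the small methyl group would offer H4 no real hindrance. The main cost was expected to lie in the tight cyclic path through B4, O9, C2 and H4. The forecaster concluded that this balance would give a barrier it could name as one figure.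

And what shape should the transition state have? The forecaster expected the step to release a great deal of energy as a strong new bond to H4 and a covalent bond between B4 and O9 took the place of a dative link and a polarized double bond. It reasoned that a transition state on such a path would be early, lying toward the reactant. The forecaster pictured B4-H4 stretched by a modest amount and H4-C2 still long.

Now the saddle point itself. The calculation locates it with a single imaginary frequency of 252i cm-1. H4-C2 makes up 99% of the stretching of the two forming and breaking bonds in the imaginary mode, and B4-H4 makes up 1% of the stretching of the two forming and breaking bonds in the imaginary mode. The path has a single stage.

How high does it stand? Energies are given in electronic energy at ωB97M-V/def2-TZVP//B3LYP-D3(BJ)/def2-SVP in the gas phase, unless something else is named, and a barrier is counted from the minimum at the reactant end of the path. Set side by side for this saddle point, the barrier in electronic energy above the minimum at the reactant end of the path in the gas phase, always with the saddle point and the minima on both sides as optimised at B3LYP-D3(BJ)/def2-SVP, comes to 13.9 kcal/mol at B3LYP-D3(BJ)/def2-SVP, 13.3 kcal/mol at B3LYP-D3(BJ)/6-31G(d), 12.7 kcal/mol at M06-2X/6-31G(d), 12.9 kcal/mol at ωB97X-D/6-311+G(d,p) and 12.0 kcal/mol at ωB97M-V/def2-TZVP. The blind forecast of 13.0 kcal/mol for the barrier in electronic energy above the minimum at the reactant end of the path at ωB97M-V/def2-TZVP//B3LYP-D3(BJ)/def2-SVP in the gas phase lies 1.0 kcal/mol over the calculated value and counts as a hit. The whole step comes with a reaction energy of -37.4 kcal/mol in electronic energy between the minima at the two ends of the path at ωB97M-V/def2-TZVP//B3LYP-D3(BJ)/def2-SVP in the gas phase.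

What does a surrounding continuum do to this barrier? Going from the gas phase to the SMD (solvation model based on density) continuum model of toluene at B3LYP-D3(BJ)/def2-SVP, in electronic energy, raises the barrier, counted from the reactant at its lowest located minimum, by 1.4 kcal/mol. For the second continuum, going from the gas phase to the SMD (solvation model based on density) continuum model of acetonitrile at B3LYP-D3(BJ)/def2-SVP, in electronic energy, raises the barrier, counted from the reactant at its lowest located minimum, by 3.0 kcal/mol.

Now the bond that breaks. The optimised reactant has B4-H4 measuring 1.22 Å at the reactant end of the path, and the transition state has B4-H4 measuring 1.24 Å at the transition state. The forecast of 1.33 Å for B4-H4 is 0.09 Å longer than the calculated value and counts as a hit.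

On the other side of H4 lies the bond that forms. The product minimum has H4-C2 measuring 1.10 Å at the product end of the path, and the transition state has H4-C2 measuring 2.12 Å at the transition state. The forecast of 1.50 Å for H4-C2 is 0.62 Å shorter than the calculated value.

What remains is the position of the saddle point along the path. By bond order is meant the Wiberg bond order in the IAO basis, by charge the IAO charge, at B3LYP-D3(BJ)/def2-SVP. The structure shows a bond order of 0.05 for H4-C2 at the transition state and a bond order of 0.90 for B4-H4. Around O9 it shows a bond order of 1.49 for C2-O9 and a bond order of 0.53 for B4-O9. In terms of progress, H4-C2 has covered 5% of the way to its product bond order, and B4-H4 has covered 8% of the way to its product bond order. The two forming and breaking bonds have made 6% of their change in bond order on average, with a synchronicity of 0.76 at the transition state. B4-H4 and H4-C2 are about equally far along at the transition state. The blind forecast that the transition state would be early holds: this is an early transition state.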